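`CC(C)CC[S:2]C.C[CH2:8][Br:6]`

Around the reacting atoms the board is plain. S2 carries a methyl group and an isopentyl chain, with the branch at the third carbon out from S2. C8 is a primary carbon with a methyl group, two hydrogens and Br6. Here is the step as we draw it: `CC(C)CC[S:2]C.C[CH2:8][Br:6]>>CC(C)CC[S@@+:2](C)[CH2:8]C.[Br-:6]`. As drawn, from left to right, this step is a bimolecular alkylation of a sulfide by an alkyl halide to a sulfonium salt. Two bonds change in our drawing: S2-C8 forms and C8-Br6 breaks. On the right side S2 bears a positive charge and three carbons, and Br6 stands alone as a bromide anion.

What should we make of that from the structures alone? The forecaster pictured a soft sulfur matched to a carbon-bromine bond and a good leaving group in bromide, and it concluded that a single transition state in one continuous stage should result. The forecaster expected that transition state near the middle of the path, with bond making and bond breaking fairly balanced. The forecaster reasoned that the leaving group would depart as charge built while the nucleophile would still stand at some distance, so it expected C8-Br6 to change before S2-C8. The forecaster judged the height of the barrier from one picture, a neutral sulfide attacking a primary bromide in a polar continuum.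

Now we turn to the calculation. Barriers are counted from the complex of the two partners; unless something else is named they are given in electronic energy, in a conductor-like polarizable continuum model of acetonitrile, at B3LYP-D3(BJ)/ma-def2-SVP (with p functions on hydrogen); the geometries were optimised in that medium too. For the two bonds on our list, the bond orders are of Wiberg's kind, in the IAO basis.

We keep our eyes on C8 and its neighbours S2 and Br6, and at 2% of the stretch of the path in which the bonds change the electronic energy at B3LYP-D3(BJ)/ma-def2-SVP (with p functions on hydrogen) in a conductor-like polarizable continuum model of acetonitrile is 4.9 kcal/mol above the complex of the two partners, with S2-C8 at 2.99 Å (bond order 0.04), C8-Br6 at 2.11 Å (0.88).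

Where does the transition state lie? The transition state comes at 47% of the stretch of the path in which the bonds change. The blind forecast that the transition state would be central holds: the two forming and breaking bonds have made 47% of their change in bond order at the transition state, on average: by that measure (under 40% early, over 60% late) it is central; where it lies on the way, in per cent of the stretch, is another measure.

How high is the climb? We have a barrier in electronic energy above the complex of the two partners at ωB97M-V/def2-TZVP//B3LYP-D3(BJ)/ma-def2-SVP (with p functions on hydrogen) in a conductor-like polarizable continuum model of acetonitrile that comes to 20.3 kcal/mol. Right beside it stands a barrier in electronic energy above the complex of the two partners at B3LYP-D3(BJ)/ma-def2-SVP (with p functions on hydrogen) in a conductor-like polarizable continuum model of acetonitrile that comes to 14.6 kcal/mol. The blind forecast of 22.0 kcal/mol for the barrier in electronic energy above the complex of the two partners at B3LYP-D3(BJ)/ma-def2-SVP (with p functions on hydrogen) in a conductor-like polarizable continuum model of acetonitrile lies 7.4 kcal/mol over the calculated value.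

As for the sequence, the blind forecast that C8-Br6 would change before S2-C8 along the path has the numbers leaning in its favour: the bond orders put C8-Br6 ahead, though not by enough on every measure for a firm call. The forecast that the path would run in one stage holds: the path has a single stage.

Over the saddle, S2 and Br6 are again the atoms to watch, and at 74% of the stretch of the path in which the bonds change the electronic energy at B3LYP-D3(BJ)/ma-def2-SVP (with p functions on hydrogen) in a conductor-like polarizable continuum model of acetonitrile is 9.5 kcal/mol above the complex of the two partners, with S2-C8 at 2.24 Å (bond order 0.69), C8-Br6 at 2.80 Å (0.16).

At 74% of that stretch the path is not yet at its end: the energy there lies 22.0 kcal/mol above the minimum at the product end of the path. The calculation finds a -12.5 kcal/mol reaction energy in electronic energy between the minima at the two ends of the path at B3LYP-D3(BJ)/ma-def2-SVP (with p functions on hydrogen) in a conductor-like polarizable continuum model of acetonitrile.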